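In `C[N@@+:8](c1cccc(F)c1)([CH2:1][C:2]#[CH:4])[O-:5]>>C[N:8](c1cccc(F)c1)[O:5][CH:4]=[C:2]=[CH2:1]`, C4-O5 is the bond to be made and C1-N8 the bond to be broken. As drawn, from left to right, this step is a [2,3] shift of propargylamine N-oxides to O-allenyl hydroxylamines. The reactant is a tertiary amine oxide. Its nitrogen, N8, carries a formal positive charge and four different substituents: a methyl group, a phenyl ring with fluorine meta to the nitrogen, the oxygen O5 with a formal negative charge, and a propargyl group joined through its methylene carbon C1. C1 is bonded to C2, and C2 is joined by a triple bond to the terminal carbon C4, which bears one hydrogen. O5 and C4, the ends of the new bond, are linked in the reactant through N8, C1 and C2. Along the carbon chain, C4-C2 drops to a double bond and C2-C1 rises to a double bond. In the product both formal charges are gone: N8 is a neutral amine nitrogen bonded to O5, and O5 bears C4. The carbons C4, C2 and C1 make up an allene with C2 at its centre, C4 bearing O5 and one hydrogen, and C1 as a methylene end. Measured from the reactant at its lowest located minimum, the two barriers share one level, B3LYP-D3(BJ)/def2-SVP in the gas phase, which also gave geometries and harmonic frequencies; in this class one molecule passes through the saddle point. At absolute zero the vibrations still hold energy, the zero-point energy; its change up to the saddle point corrects the electronic barrier. This step shows 12.5 kcal/mol as electronic barrier and 10.9 kcal/mol with zero-point energy, hence a correction of -1.6 kcal/mol. The class is counted over 36 steps: their median correction is -1.7 kcal/mol, and four in five of them fall between -1.8 kcal/mol and -1.6 kcal/mol; the step told here lies at the upper end of that range. The rule to carry over: electronic barrier less 1.7 kcal/mol gives the barrier with zero-point energy, within 0.1 kcal/mol for at least four in five counted steps. The rule's answer for this step is 10.8 kcal/mol, the calculated barrier 10.9 kcal/mol; they part by 0.1 kcal/mol: inside the margin. With the geometries unchanged, a better level, ωB97M-V/def2-TZVP, gives this step an electronic barrier of 22.4 kcal/mol.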